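The question is what the step `CC(C)[CH-:3][S@+:5](C)[CH:4](C)[CH3:2]>>CC(C)[CH2:3][S:5]C.C[CH:4]=[CH2:2]` does: which bonds change, how high the barrier is and what the transition state looks like.

The forecaster thought that the carbanion carbon C3 should act as an internal base and reach across to H2 on C2. The step drawn here, read from left to right, is an alpha',beta elimination of a free sulfonium ylide over five centres, the ylide carbon taking the beta hydrogen, giving an alkene and a sulfide. As drawn, C3 bears the formal negative charge and S5 the formal positive charge. S5 is bonded to C3, to a methyl group and to C4, and C4 carries a methyl group and C2. In the step H2-C3 forms, H2-C2 breaks, C4-S5 breaks and C2-C4 rises to a double bond.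

The forecaster reasoned that a reactant with a bare carbanion beside a sulfonium centre would have a strong driving force toward two neutral closed-shell molecules, and that this should pull the transition state toward the reactant. It argued that a hydrogen transfer through a five-membered ring should be geometrically awkward. It also thought that the carbon-sulfur bond would have to loosen substantially before the developing alkene could accept electron density from the breaking carbon-hydrogen bond. The forecaster concluded that the transition state should be central. C4-S5 was expected to be stretched well beyond its normal length. H2-C2 should be elongated, with H2 still closer to C2 than to C3. The barrier should come from a balance of the driving force against the ring geometry and the cost of breaking a carbon-sulfur bond to a secondary carbon.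

Now the geometry. For the breaking carbon-hydrogen bond the calculation runs from H2-C2 measuring 1.10 Å at the reactant end of the path to H2-C2 measuring 1.21 Å at the transition state. The forecast of 1.38 Å for H2-C2 was 0.17 Å too long. On the receiving side the optimised structure has H2-C3 measuring 1.73 Å, with H2-C3 measuring 1.10 Å at the product end of the path. For the breaking carbon-sulfur bond the path runs from C4-S5 measuring 1.94 Å at the reactant end of the path to C4-S5 measuring 2.37 Å at the transition state. The forecast of 2.40 Å for C4-S5 was 0.03 Å too long, which counts as a hit.

Bond orders are Wiberg bond orders in the IAO basis and charges are IAO charges, at B3LYP-D3(BJ)/def2-SVP. How far has each bond come at the saddle point? The computed structure has an H2-C3 bond order of 0.25 at the transition state, an H2-C2 bond order of 0.70 and a C4-S5 bond order of 0.40. Within the ring it also carries a C2-C4 bond order of 1.24 and a C3-S5 bond order of 1.22. At S5 the calculation has a charge of 0.70 e on S5 at the reactant end of the path and a charge of 0.44 e on S5 at the transition state. At C3 it has a charge of -0.63 e on C3 at the reactant end of the path and a charge of -0.47 e on C3 at the transition state. Along the path the bonds change in one stage, and along the path H2-C2 and H2-C3 change together. In terms of progress, H2-C3 has made 26% of its change in bond order at the transition state, and H2-C2 has made 27% of its change in bond order. For the carbon-sulfur bond, C4-S5 has made 45% of its change in bond order. The three forming and breaking bonds have made 33% of their change in bond order on average. The blind forecast that the transition state would be central does not hold: this is an early transition state.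

That leaves the energy. Unless the sentence names something else, read every energy as electronic energy at ωB97M-V/def2-TZVP on geometries from B3LYP-D3(BJ)/def2-SVP in the gas phase and every barrier as measured from the reactant at its lowest located minimum. The overall step comes with a -29.7 kcal/mol reaction energy between the separate, relaxed molecules of the two sides, in electronic energy at ωB97M-V/def2-TZVP//B3LYP-D3(BJ)/def2-SVP in the gas phase. The climb to the transition state comes out as a barrier of 18.5 kcal/mol above the reactant at its lowest located minimum, in electronic energy at ωB97M-V/def2-TZVP//B3LYP-D3(BJ)/def2-SVP in the gas phase. The blind forecast of 23.0 kcal/mol for the barrier in electronic energy above the reactant at its lowest located minimum at ωB97M-V/def2-TZVP//B3LYP-D3(BJ)/def2-SVP in the gas phase was 4.5 kcal/mol too high.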